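At the reacting atoms of `Cl[C:4]#[N+:3][O-:2].C/[CH:7]=[N:9]/C>>C[C@@H:7]1[O:2][N:3]=[C:4](Cl)[N:9]1C`, the structures as drawn show one chlorine, two methyl groups and one hydrogen. In the nitrile oxide `Cl[C:4]#[N+:3][O-:2]`, the chlorine stands directly on C4. C4 is joined by a triple bond to N3, which carries the formal positive charge, and N3 is joined to O2, which carries the formal negative charge and bears no further group. In the imine `C/[CH:7]=[N:9]/C`, a methyl group and a hydrogen stand on C7, and a methyl group stands on N9. The two methyl groups are drawn trans across the double bond N9-C7. Each of these groups is attached directly to a reacting atom.

The step drawn here, read from left to right, is a 1,3-dipolar cycloaddition of a nitrile oxide to an imine.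

The two partners join at both ends of each reacting unit. N9 attaches to C4, so C4-N9 forms. O2 attaches to C7, so O2-C7 forms. These are the two new bonds, and no bond is drawn as breaking. The remaining changes lie within the partners. C4-N3 is drawn triple in the reactant and double in the product, while N9-C7 drops to a single bond. O2-N3 is drawn single on both sides, and the formal charges on N3 and O2 are absent from the product.

That product, `C[C@@H:7]1[O:2][N:3]=[C:4](Cl)[N:9]1C`, contains a ring of five atoms, running from C7 through O2, N3, C4 and N9 and back to C7. The chlorine remains on C4, the methyl group remains on N9, and C7 keeps its methyl group and its hydrogen. N9 now stands between C4 and C7, and O2 stands between N3 and C7. C7 is a stereocentre in the product, drawn with one configuration.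

At the saddle point, the reacting atoms form a ring of five atoms, and C4-N9 and O2-C7 are its two forming links. The structures establish which bonds change and which atoms carry them. They leave open how far the forming bonds have come at the saddle point, and where that position stands among steps of the same class. To address this, the path was followed from the saddle point down to both ends.

Energies are electronic, at B3LYP-D3(BJ)/def2-SVP in the gas phase, counted from the complex of the two partners; how far a bond has come means the share made of its change in Wiberg bond order between the path's two ends. The step has a barrier of 9.2 kcal/mol and a reaction energy of -44.2 kcal/mol. The saddle point has C4-N9 at 2.06 Å (bond order 0.29) and O2-C7 at 2.61 Å (bond order 0.12). The 35 steps of its class, computed alike, have a median of 24% for how far the two forming bonds have come at the saddle point, and eight of ten lie between 20% and 27%; here it is 19% on the mean: this step lies at the lower edge of that span, within a point of its end. Up to a reaction energy of -33.2 kcal/mol, their median, these steps make up the more downhill half, with saddle points at a median of 23%; the other half at 25%: in this class the bonds have come less far at the saddle points of the more downhill steps; this step is of the more downhill half. Three classes computed alike, in the order of their median reaction energies, each with that median and with the median of how far the bonds have come at its saddle points: a Diels-Alder reaction with an alkyne as the dienophile, 78 steps: -54.9 kcal/mol, 29%; this step's class, 35 steps: -33.2 kcal/mol, 24%; a Nazarov cyclisation, 134 steps: -5.8 kcal/mol, 40%. On a next step of this step's class allow for 4 points to either side of the class's median: eight of ten or more of its steps lie within that; less far the more downhill that next step is.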